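`C[CH2:2][CH3:7].N/[N:3]=[CH:9]/O`

The bonds to be made and broken, H2-C9, H7-N3, C2-H2 and C7-H7, are named by their atom labels in `C[CH2:2][CH3:7].N/[N:3]=[CH:9]/O>>C[CH:2]=[CH2:7].N[NH:3][CH2:9]O`. A class here gathers steps in which the same bonds change; in this step a carbon-hydrogen bond forms, a hydrogen-nitrogen bond forms, two carbon-hydrogen bonds break, a carbon-carbon single bond becomes a double bond and a carbon-nitrogen double bond becomes a single bond; its fellow members are steps that start from two molecules, from a public data set, recomputed here. Of a structure only the changing bonds, and which of them have an atom in common, decide on membership; 9 non-hydrogen atoms is the largest member's size. One molecule is propane, `C[CH2:2][CH3:7]`, a chain of three carbons. C2 is its central carbon and bears a methyl group, C7 and two hydrogens, one of them H2. C7 is a terminal carbon with three hydrogens, one of them H7. The partner, `N/[N:3]=[CH:9]/O`, has its one double bond between N3 and C9. N3 bears an amino group and no hydrogen, and C9 bears a hydroxyl group and one hydrogen. H2 passes from C2 to C9: C2-H2 breaks and H2-C9 forms. H7 passes from C7 to N3: C7-H7 breaks and H7-N3 forms. The two hydrogens leave neighbouring carbons of propane and arrive at the two ends of the partner's double bond. C2-C7 rises to a double bond, and C9-N3 drops to a single bond. At the saddle point the reacting atoms form a ring of six atoms. The products are propene, `[CH2:7]=[CH:2]C`, with its new double bond, and `N[NH:3][CH2:9]O`, in which N3 now bears the former H7 and C9 now bears two hydrogens, the former H2 among them, beside the hydroxyl group. Barriers from the separated molecules, in electronic energy, in the gas phase, on geometries optimised at B3LYP-D3(BJ)/def2-SVP. 52.7 kcal/mol at B3LYP-D3(BJ)/def2-SVP, 59.6 kcal/mol at ωB97M-V/def2-TZVP: this step's barrier moves by +6.9 kcal/mol between the two. The 54 steps of its class computed alike show +9.5 kcal/mol in the median for that change, eight of ten between +8.4 kcal/mol and +11.5 kcal/mol: this step lies under the lower end of that span. A next step of this class computed alike: its barrier at B3LYP-D3(BJ)/def2-SVP plus the class's median, give or take 2.0 kcal/mol, is what to expect at ωB97M-V/def2-TZVP: it held in eight of ten or more of these steps. Left as it stands, this step's 52.7 kcal/mol at B3LYP-D3(BJ)/def2-SVP lies 6.9 kcal/mol from its barrier at ωB97M-V/def2-TZVP; the class's median added gives a sum of 62.2 kcal/mol, 2.6 kcal/mol away: outside the allowance. This step belongs to the 54 steps counted.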